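How do I read this step from its structures, and where along the path does its transition state come?

Let us take it slowly and begin at the reactant end, with the two partners exactly as they are drawn on the left-hand side of the scheme: `CC(=O)/[CH:7]=[N+:4](\C)[CH2-:2].C/[CH:6]=[CH:5]\CO>>CC(=O)[C@H:7]1[N:4](C)[CH2:2][C@H:5](CO)[C@@H:6]1C`

The step drawn here, read from left to right, is a 1,3-dipolar cycloaddition of an azomethine ylide to an alkene.

Take the left partner, `CC(=O)/[CH:7]=[N+:4](\C)[CH2-:2]`. Three atoms make up its reacting part: C2, N4 and C7. C2 is a methylene end with a formal negative charge. N4 is the middle atom, with a formal positive charge and a methyl group of its own, and it has a double bond to C7. C7 carries one hydrogen and an acetyl group. Now the right partner, `C/[CH:6]=[CH:5]\CO`. Its double bond joins C6 and C5; C6 carries a methyl group and C5 a hydroxymethyl group.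

Two bonds form: C7-C6 and C2-C5. C6-C5 drops to a single bond, and so does N4-C7. Walk round the new ring and you meet C7, N4, C2, C5, C6 and then C7 again. The product, `CC(=O)[C@@H:7]1[C@@H:6](C)[C@@H:5](CO)[CH2:2][N:4]1C`, holds a five-membered ring with one nitrogen atom in it, and it carries neither formal charge. What the drawing leaves open are heights and distances, and for those we turn to the calculation. The shape it has for the transition state is exo, and s-cis at the carbonyl group on C7.

Unless something else is named, barriers are counted from the complex of the two partners and given in electronic energy, in the gas phase, at B3LYP-D3(BJ)/def2-SVP. The bond orders are of Wiberg's kind, in the IAO basis and the charges are IAO charges.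

Let us fix our eyes on two pairs of atoms, C7 with C6 and C2 with C5. For these pairs, once 4% of the stretch of the path in which the bonds change lies behind, the electronic energy at B3LYP-D3(BJ)/def2-SVP in the gas phase has come to 4.6 kcal/mol above the complex of the two partners; C7-C6 measures 2.86 Å (bond order 0.05), C2-C5 measures 2.79 Å (0.06).

Where does the transition state lie? The transition state comes at 41% of the stretch of the path in which the bonds change. How high does it stand? The calculation finds a barrier that comes to 9.2 kcal/mol above the complex of the two partners, in electronic energy at B3LYP-D3(BJ)/def2-SVP in the gas phase. Beside it stands a barrier that comes to 11.0 kcal/mol above the complex of the two partners, in electronic energy at ωB97M-V/def2-TZVP//B3LYP-D3(BJ)/def2-SVP in the gas phase. How far have the two forming bonds changed at that point? The two forming bonds have made 29% of their change in bond order at the transition state, on average: by that measure (under 40% early, over 60% late) it is early; where it lies on the way, in per cent of the stretch, is another measure. The path runs in one stage.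

Across the saddle, look again at C7-C6 and C2-C5: once 98% of the stretch of the path in which the bonds change lies behind, the electronic energy at B3LYP-D3(BJ)/def2-SVP in the gas phase has come to 26.8 kcal/mol below the complex of the two partners; C7-C6 measures 1.78 Å (bond order 0.85), C2-C5 measures 1.57 Å (0.96). The point at 98% of that stretch is not the path's end: its energy stands 8.5 kcal/mol above the minimum at the product end of the path. Over the whole path the calculation has a reaction energy that comes to -35.3 kcal/mol between the minima at the two ends of the path, in electronic energy at B3LYP-D3(BJ)/def2-SVP in the gas phase. On the same geometries the more reliable ωB97M-V/def2-TZVP gives this step a reaction energy of -45.3 kcal/mol.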